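The question is how high the barrier of the step `COC(=O)[CH:9]=[N+:7]=[N-:2].CC[C:5]#[C:1]C>>CC[C:5]1=[C:1](C)[N:2]=[N:7][C@H:9]1C(=O)OC` stands and what its transition state looks like.

The forecaster saw the structures, the bonds that change, the level, the medium and what was asked, and it saw no number of the calculation. As drawn, from left to right, this step is a 1,3-dipolar cycloaddition of a diazo compound to an alkyne. Partner A is `COC(=O)[CH:9]=[N+:7]=[N-:2]`, which bears N2, N7 and C9, and partner B is `C[C:1]#[C:5]CC`, which bears C1 and C5. Partner A carries the ester group on C9, and partner B carries a methyl group on C1 and an ethyl group on C5. Two bonds form, C9-C5 and N2-C1, and they close a ring of five atoms: C9, N7, N2, C1 and C5. C9-N7 drops to a single bond. C5-C1 is drawn triple in partner B, and the drawn product has double bonds at C5-C1 and N7-N2.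

The forecaster reasoned that neither partner would be strongly polarized toward the other. It reasoned that the ester group would lower the frontier orbitals of partner A somewhat, and that partner B would donate from its pi bond into the dipole. The forecaster judged that an unactivated internal alkyne would react slowly. It expected an entropy cost to push the free-energy barrier up even from the pre-formed complex.

For the transition state the forecaster expected two forming bonds of unequal length. It thought that the carbon end of the dipole would be the more nucleophilic terminus, and that the terminal nitrogen N2 would be the less nucleophilic one. It assumed that carbon-carbon bonds would form at greater distances than carbon-nitrogen bonds at the same degree of bonding. It expected the methyl group on C1 to get in the way of the approach of N2. The forecaster concluded that C9-C5 should be the shorter of the two forming bonds and N2-C1 the longer. It pictured both forming bonds at a middle stage between contact and final length. The forecaster concluded that the transition state should therefore be central, neither early nor late.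

Now to the computed path, where along the path the bonds change in one stage. For the energies that come next, unless the sentence names something else, read every energy as free energy (harmonic, 1 M) at ωB97M-V/def2-TZVP on geometries from B3LYP-D3(BJ)/def2-SVP in the gas phase and every barrier as measured from the complex of the two partners. The calculation opens with a 16.9 kcal/mol barrier in electronic energy above the separated molecules at B3LYP-D3(BJ)/def2-SVP in the gas phase. The barrier the question asks for comes out as a 29.0 kcal/mol barrier in free energy (harmonic, 1 M) above the complex of the two partners at ωB97M-V/def2-TZVP//B3LYP-D3(BJ)/def2-SVP in the gas phase. The blind forecast of 28.0 kcal/mol for the barrier in free energy (harmonic, 1 M) above the complex of the two partners at ωB97M-V/def2-TZVP//B3LYP-D3(BJ)/def2-SVP in the gas phase turned out 1.0 kcal/mol too low, which counts as a hit. Over the whole step the calculation has a -34.4 kcal/mol reaction energy in free energy (harmonic, 1 M) between the minima at the two ends of the path at ωB97M-V/def2-TZVP//B3LYP-D3(BJ)/def2-SVP in the gas phase.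

Deforming the partners into their saddle-point shapes is the next item, and the electronic distortion energy of partner B at B3LYP-D3(BJ)/def2-SVP in the gas phase, 12.0 kcal/mol, is smaller than that of partner A, 22.2 kcal/mol. Once so deformed, the partners meet with an electronic interaction energy of -17.2 kcal/mol between the two distorted partners at the transition state at B3LYP-D3(BJ)/def2-SVP in the gas phase.

The geometry of the saddle point answers the question of the new bonds. The optimised structure has C9-C5 measuring 2.27 Å at the transition state. The forecast of 2.20 Å for C9-C5 turned out 0.07 Å too short, which counts as a hit. The other new contact appears as N2-C1 measuring 2.22 Å. The forecast of 2.45 Å for N2-C1 turned out 0.23 Å too long. The path then ends with C9-C5 measuring 1.51 Å at the product end of the path and N2-C1 measuring 1.44 Å.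

How far have the bonds come at the saddle point? Here by bond order is meant the Wiberg bond order in the IAO basis, by charge the IAO charge, at B3LYP-D3(BJ)/def2-SVP. The calculation assigns C9-C5 with a bond order of 0.29 at the transition state and N2-C1 with a bond order of 0.29. The bonds already present in the partners stand as C9-N7 with a bond order of 1.24, C5-C1 with a bond order of 2.45 and N7-N2 with a bond order of 2.29. C9-C5 stands at 30% of its change in bond order, and N2-C1 stands at 27% of its change in bond order. On average the two forming bonds stand at 28% of their change in bond order. The blind forecast that the transition state would be central does not hold: the transition state is early.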